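Straight off the drawing `CC(=O)OC[C:13]1=[CH:11][CH2:8][CH2:12][CH:1]=[C:9]1C.[CH:10]#[CH:7]>>CC(=O)OC[c:13]1[cH:11][cH:8][cH:12][cH:1][c:9]1C.[CH2:10]=[CH2:7]`: C8 and C12 are two bonded ring methylene carbons, C8 with the alkene carbon C11 as its other ring neighbour and C12 with the alkene carbon C1, while C10 and C7 are the alkyne carbons, each with one hydrogen. As drawn, from left to right, this step is a transfer of two hydrogens from a cyclohexadiene to an alkyne, drawn as one step. The cyclohexadiene is a ring of six carbons, with ring double bonds C13-C11 and C1-C9, and a single bond joining C9 to C13. C9 carries a methyl group. C13 carries an acetoxymethyl group, a methylene linked through oxygen to the acetyl carbonyl of the ester. The alkyne is acetylene, with nothing on it but its two hydrogens. The right side holds ortho-methylbenzyl acetate, its ring drawn as a benzene ring, and ethylene. New on the product side are H8-C10 and H12-C7; gone are H8-C8 and C12-H12. C8 and C12 each keep one hydrogen, and C10 and C7 each carry two. C10-C7, drawn triple in acetylene, is drawn double in ethylene. C8-C12, C8-C11 and C12-C1, drawn single on the left, are bonds of the benzene ring on the right. Both levels are run on one set of geometries, from B3LYP-D3(BJ)/def2-SVP; reaction energies are differences between the separate, relaxed molecules of the two sides; the energies are electronic, in the gas phase. From B3LYP-D3(BJ)/def2-SVP to B3LYP-D3(BJ)/def2-TZVP this step's reaction energy goes from -54.9 kcal/mol to -53.6 kcal/mol; that is a shift of +1.3 kcal/mol. In this class, with 46 steps counted, shifts run from +0.6 kcal/mol to +1.4 kcal/mol in eight cases of ten, with a median of +0.9 kcal/mol; among those counted, this step lies inside that span. For a further step of this class, add 0.9 kcal/mol to its reaction energy at B3LYP-D3(BJ)/def2-SVP to estimate the one at B3LYP-D3(BJ)/def2-TZVP; 0.5 kcal/mol is the margin (how far that span reaches from its median); such a margin covers the move from one level to the other and says nothing of the error left at the second; 0.5 kcal/mol of margin on a median of 0.9 kcal/mol is more than half: what carries to a further step is the direction of the shift more than its size. Worked on this step, -54.9 kcal/mol plus 0.9 kcal/mol makes -54.0 kcal/mol; at B3LYP-D3(BJ)/def2-TZVP the calculation gives -53.6 kcal/mol, a gap of 0.4 kcal/mol, inside the margin; if the 0.9 kcal/mol is left out, the gap comes to 1.3 kcal/mol.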